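Student: How far does the barrier of this ring closure differ from one level of theory to the next?

Tutor: Begin with the bonds, and the energies will come in their turn. In `[H]/[N:4]=[CH:3]/OC[CH:1]=[O:8]` the bond N4-C1 forms, the bond O8-H1 forms, and the bond C1-H1 breaks. Read that against the drawing. N4 is the imine nitrogen, doubly bonded to C3, and it carries a hydrogen. C1 is the aldehyde carbon, with H1 on it and O8 doubly bonded to it. Between C3 and C1 lie an oxygen and a methylene group, so joining N4 to C1 closes a ring of five atoms. H1 leaves C1 and ends on O8, and C1-O8 drops to a single bond, as does N4-C3. The product is `C1[O+]=[CH:3][NH:4][C-:1]1[OH:8]`, drawn with a negative formal charge on C1 and a positive one on the ring oxygen, which is now doubly bonded to C3.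

The saddle point and the minima on both sides of it were optimised at B3LYP-D3(BJ)/def2-SVP. Every other level is a single point on those geometries.

What is open, then? How high is the barrier at the geometry's own level? What does each of the other two levels give for the same step? And what separates the two ends of the path?

A word on conventions before any energy appears: unless something else is named, an energy here is an electronic energy at B3LYP-D3(BJ)/def2-SVP in the gas phase, and a barrier is counted from the minimum at the reactant end of the path.

For the climb from the open chain to the saddle point, the barrier in electronic energy above the minimum at the reactant end of the path in the gas phase, always with the saddle point and the minima on both sides as optimised at B3LYP-D3(BJ)/def2-SVP, comes to 85.3 kcal/mol at B3LYP-D3(BJ)/def2-SVP, 85.1 kcal/mol at B3LYP/def2-SVP and 86.7 kcal/mol at M06-2X/def2-TZVP.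

Now the two ends of the path. At the geometry's own level the calculation finds a reaction energy in electronic energy between the minima at the two ends of the path at B3LYP-D3(BJ)/def2-SVP in the gas phase that comes to 47.9 kcal/mol. The single points of the second level give a reaction energy in electronic energy between the minima at the two ends of the path at B3LYP/def2-SVP//B3LYP-D3(BJ)/def2-SVP in the gas phase that comes to 47.9 kcal/mol. The third level yields a reaction energy in electronic energy between the minima at the two ends of the path at M06-2X/def2-TZVP//B3LYP-D3(BJ)/def2-SVP in the gas phase that comes to 49.4 kcal/mol.

Only the shifts of the barrier remain, taken in the same order of levels. As for the second level, set against B3LYP-D3(BJ)/def2-SVP, B3LYP/def2-SVP//B3LYP-D3(BJ)/def2-SVP moves the barrier, counted from the minimum at the reactant end of the path, by 0.1 kcal/mol, which counts as about the same, both in electronic energy in the gas phase. As for the third, set against B3LYP-D3(BJ)/def2-SVP, M06-2X/def2-TZVP//B3LYP-D3(BJ)/def2-SVP raises the barrier, counted from the minimum at the reactant end of the path, by 1.4 kcal/mol, both in electronic energy in the gas phase.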